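`C/[N+:6]([CH2-:8])=[CH:7]/C.C[C:9]#[C:3]C=O`

The ring of atoms in which the bonds change has five members, N6, C7 and C8 from one molecule and C9 and C3 from the other: `C/[N+:6]([CH2-:8])=[CH:7]/C.C[C:9]#[C:3]C=O>>C[N:6]1[CH2:8][C:3](C=O)=[C:9](C)[C@H:7]1C`. One molecule is an ylide. N6 bears a formal positive charge and a methyl group, and it is double-bonded to C7, a carbon with one hydrogen and one methyl group. C8, the other carbon neighbour of N6 in this unit, is a methylene end with a formal negative charge. The other molecule is an alkynyl aldehyde: C9 and C3 are joined by a triple bond, C9 bears a methyl group and C3 bears the formyl group. Two bonds form: C7-C9 joins the two methyl-bearing carbons, and C8-C3 joins the methylene end to the carbon that carries the formyl group. In the same step, C7-N6 drops to a single bond and C9-C3 goes from a triple bond to a double bond. The product holds a new five-membered ring, in which C7 is a stereocentre and N6 carries no formal charge.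

For this reaction's class there is a card (a summary in numbers, counted over reactions of one class), made from 33 reactions that we computed ourselves; as drawn, each is a 1,3-dipolar cycloaddition of an azomethine ylide to an alkyne; without exception they pair an azomethine ylide with ethyne or a disubstituted alkyne; where a reaction has more than one path, the card counts the one that takes the dipole in the form with the group on its substituted carbon end trans to its N-methyl group. A barrier counts from the separated molecules; all energies are electronic, at ωB97M-V/def2-TZVP//B3LYP-D3(BJ)/def2-SVP in the gas phase. The barriers on the card centre on a median of 1.2 kcal/mol and, for eight of ten, stay between -4.0 kcal/mol and 3.3 kcal/mol. Tried on its own members, each left out in turn, the median of the others misses the calculated barrier by 2.0 kcal/mol on the mean; 58% of these estimates lie within two kcal/mol. Made without this reaction, the estimate is 1.2 kcal/mol. The barrier that the calculation finds for this reaction is -4.6 kcal/mol. The minus sign means that the saddle point lies below the separated molecules, which first bind to a complex. This reaction's barrier falls under the lower end of the span of eight of ten of the card's barriers. The estimate missed by 5.8 kcal/mol, too high; that is larger than the card's mean error of 2.0 kcal/mol. For the two forming bonds the card keeps two counts: one of the shorter and one of the longer in each reaction; at the saddle point, eight of ten of the card's reactions show the shorter forming bond (C7-C9 here) at 2.28 Å to 2.46 Å; estimate 2.37 Å, calculation 2.27 Å; eight of ten of the card's reactions show the longer forming bond (C8-C3 here) at 2.49 Å to 2.73 Å; estimate 2.56 Å, calculation 2.77 Å.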